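`COc1cccc(CC[S@@H+:6][SiH2-:1])c1>>COc1cccc(CC[S:6][SiH3:1])c1`

`Fc1c(F)c(F)c(CC[S@@H+:6][SiH2-:1])c(F)c1F>>Fc1c(F)c(F)c(CC[S:6][SiH3:1])c(F)c1F`

The two reactions shown share their class: either one, taken from left to right as drawn, is a shift of a hydrogen from sulfur to silicon in the Lewis adduct of a silylene with a single thiol molecule, the second half of the insertion into the S-H bond, computed in the gas phase.

One ring is swapped for another, and that is the entire change between the two reactions: the 3-methoxyphenyl member has a benzene ring with a methoxy group on it, and the pentafluorophenyl member has a benzene ring with fluorine on all five positions left open by the side chain. In the 3-methoxyphenyl member, the methoxy group stands meta to that chain. On the left-hand side of each reaction stands the adduct. There, S6 holds H6, Si1 and a two-carbon chain ending at the ring, while Si1 holds two other hydrogens. S6 is drawn with a positive formal charge and Si1 with a negative one. On the right-hand side stands a neutral sulfide, with no formal charges drawn: S6 now holds only Si1 and the chain, and Si1 holds three hydrogens, the former H6 among them. In both members, the right-hand side has the Si1-H6 bond, which the left-hand side lacks, and the S6-H6 bond is gone. The changed ring stands further off on both sides of either reaction. Two methylene carbons separate it from S6, so it is neither on an atom whose bonds change nor next to one.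

Reaction energies are ranked with their signs, the more negative being the lower, and not ranked at 1.0 kcal/mol or less apart; reactants and products keep the structures optimised at B3LYP-D3(BJ)/def2-SVP, at whichever level their energy is computed; right-hand side less left-hand side, taken between the reactant and the product, each at its lowest located minimum: that is either member's reaction energy; gas phase and electronic energy are common to the four reaction energies. The 3-methoxyphenyl member's reaction energy at B3LYP-D3(BJ)/def2-SVP amounts to -43.9 kcal/mol, the pentafluorophenyl member's to -44.6 kcal/mol: a difference of 0.7 kcal/mol, too close to call. The reaction energies at ωB97M-V/def2-TZVP are -44.8 kcal/mol (the 3-methoxyphenyl member) and -46.2 kcal/mol (the pentafluorophenyl member): a difference of 1.4 kcal/mol, and the pentafluorophenyl member lies lower. The pentafluorophenyl member's reaction energy less the 3-methoxyphenyl member's equals the energy of an exchange on paper, in which the pentafluorophenyl member's reaction runs forwards and the 3-methoxyphenyl member's backwards. On going from B3LYP-D3(BJ)/def2-SVP to ωB97M-V/def2-TZVP the reaction energy of the 3-methoxyphenyl member shifts by -0.9 kcal/mol, the one of the pentafluorophenyl member by -1.6 kcal/mol: the difference goes from -0.7 kcal/mol to -1.4 kcal/mol, a change of 0.7 kcal/mol. In this class, where 123 pairs of 117 reactions are counted, the median shift of a reaction energy is 1.4 kcal/mol in size, the median change of a difference 0.4 kcal/mol; eight in ten differences change by 0.7 kcal/mol or less; a lower member can be named at B3LYP-D3(BJ)/def2-SVP in 60 pairs: at ωB97M-V/def2-TZVP the same member is lower in 49, the other in none, and the call is too close in 11; this pair was itself counted for the class. On a further pair from this class, estimate the difference at ωB97M-V/def2-TZVP by the one at B3LYP-D3(BJ)/def2-SVP; eight times out of ten the two lie within 0.7 kcal/mol; in 49 of the 60 ranked pairs the lower member stays the same; for a single reaction energy the median shift is 1.4 kcal/mol: at least twice a difference's 0.4 kcal/mol; the 0.7 kcal/mol reflects how the differences scatter, not how accurate either level is. In this pair the difference changes by 0.7 kcal/mol, within the rule's 0.7 kcal/mol; the call is too close at B3LYP-D3(BJ)/def2-SVP; at ωB97M-V/def2-TZVP the lower reaction energy belongs to the pentafluorophenyl member.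

How often such an estimate holds was counted on some computed cases of the class; for further cases it may hold less often.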